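`C[C:9]1=[C:5](C)[CH:2]1[N:8](O)O`

Note to self, start with what hangs on the ring. C9 and C5 each carry a methyl group and share the double bond of a three-membered ring. C2, the third ring carbon, carries one hydrogen and the nitrogen N8, and N8 bears two hydroxy groups. The step as drawn: `C[C:9]1=[C:5](C)[CH:2]1[N:8](O)O>>C[C:9]1([N:8](O)O)[C:5](C)=[CH:2]1`. The steps of its class are taken from two public data sets and computed anew: those in which the same pattern of bonds between the same elements forms, breaks and changes in order.

So the reactant is a cyclopropene. C2 is its saturated ring carbon, and C9 and C5 are its two alkene carbons, neither with a hydrogen of its own. N8 has three single bonds, one to C2 and one to each oxygen. Neither structure carries a formal charge. Reactant and product are isomers: one molecule goes in, one comes out, and the step has no partner.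

Now the bond changes, four of them: one bond forms, one breaks, and two change order. C2-N8 breaks and N8-C9 forms, which puts the whole nitrogen group, both hydroxy groups included, on a different ring carbon. C9 and C2 are directly bonded in the ring, so the group ends up on a neighbour of the carbon it started on. C9-C5 drops to a single bond, and C2-C5 rises to a double bond. The oxygens, their hydrogens and both methyl groups stay on the atoms that held them in the reactant, and the three carbons stay joined as a three-membered ring.

What is new in the product is a ring carbon with no hydrogen and no double bond: C9 now bears its methyl group and N8, and the alkene carbons are C5, with its methyl group, and C2, with its hydrogen.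

Barriers from the minimum at the reactant end of the path, in electronic energy, in the gas phase, on geometries optimised at B3LYP-D3(BJ)/def2-SVP. This step's barrier is 63.3 kcal/mol at M06-2X/def2-TZVP and 62.0 kcal/mol at ωB97M-V/def2-TZVP: it moves by -1.3 kcal/mol. Of its class 181 steps are computed alike: for them that move has a median of -1.5 kcal/mol, and eight of ten lie between -2.2 kcal/mol and -0.9 kcal/mol: this step lies inside that span. Add the class's median to a barrier at M06-2X/def2-TZVP: in eight of ten or more of these steps the sum lay within 0.7 kcal/mol of the barrier at ωB97M-V/def2-TZVP; on a next step of the class allow for as much. On this step itself 63.3 kcal/mol with the median added gives 61.8 kcal/mol, 0.2 kcal/mol from the 62.0 kcal/mol at ωB97M-V/def2-TZVP: within that allowance; taken as it is, the barrier at M06-2X/def2-TZVP misses that at ωB97M-V/def2-TZVP by 1.3 kcal/mol; this step is itself among the 181 steps counted.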